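In `[CH:9]#[N+:4][NH-:7].CN(C)[C:8]#[N:3]>>CN(C)[c:8]1[nH:7][n:4][cH:9][n:3]1` the bonds to make are C9-N3 and N7-C8, and no bond has to break outright. The step drawn here, read from left to right, is a 1,3-dipolar cycloaddition of a nitrile imine to a cyano group. The nitrile imine is a chain of three heavy atoms: C9 carries one hydrogen and is drawn triple-bonded to N4, which bears the positive charge, and N4 is joined to N7, which bears one hydrogen and the negative charge. The other molecule has its cyano group as C8 triple-bonded to N3, with a dimethylamino group on C8. In the product, C9-N4 and N3-C8 are triple bonds no longer: both stand in a ring of five atoms, C8, N7, N4, C9 and N3, and the drawing has no formal charge left. Every barrier here is an electronic energy at B3LYP-D3(BJ)/def2-SVP; nothing was optimised in a solvent model: the gas-phase geometries are kept, and the energy in such a model is computed on them as they are; barriers are heights above the separated molecules. For this step the calculation gives a barrier of 3.5 kcal/mol in the gas phase and of 9.7 kcal/mol in a conductor-like polarizable continuum model of acetonitrile, and the shift is +6.2 kcal/mol. Across the 48 steps counted in this class, the same change of medium shifts the barrier by +3.7 kcal/mol in the median, and by +2.2 kcal/mol to +4.7 kcal/mol in eight of ten; this step, itself counted, lies above that span. As for a further step of this class, the estimate of the barrier in the conductor-like model of acetonitrile is the value in the gas phase plus 3.7 kcal/mol; that estimate has a margin of 1.5 kcal/mol, the farthest that the span runs from its median; the margin tells how well the one medium's barrier can stand in for the other's, nothing on the continuum model's accuracy. This step's barrier by the rule is 3.5 kcal/mol plus 3.7 kcal/mol, which is 7.2 kcal/mol, and the calculation in the conductor-like model of acetonitrile has 9.7 kcal/mol, and that leaves 2.5 kcal/mol, outside the margin; had nothing been added, 6.2 kcal/mol would lie between the two.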